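Take the step `[H]/N=[C:2](\[NH:7][C:3](=O)C(=O)O)[CH2:4]N>>N[CH2:4][C:3](=O)C(=O)O.N=[C:2]=[NH:7]` and read the groups at its reacting atoms: C2 carries an imine nitrogen, the nitrogen N7 and the methylene carbon C4; C4 carries an amino group; and C3 is an amide carbonyl carbon with a carboxylic acid group next to it. The steps classed with this one are steps that start from one molecule, taken from two public data sets and computed anew; they share one pattern of bonds with it: a carbon-carbon bond forms, a carbon-carbon bond breaks, a carbon-nitrogen bond breaks and a carbon-nitrogen single bond becomes a double bond. Membership goes by the changing bonds and by which of them share an atom, not by what else the molecule bears; the largest member has 10 non-hydrogen atoms.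

What is the reactant, then? You have one open-chain molecule, an amidine with an acylated nitrogen: N7 bears one hydrogen and stands between C2 and C3. No formal charge is drawn on it, or on either product.

Which bonds change, and where? You need only the four atoms C2, C3, C4 and N7. One bond forms: in C4-C3 the methylene carbon is joined to the carbonyl carbon. Two bonds break: C4-C2, which tied the methylene carbon to the amidine carbon, and N7-C3, the amide link. The remaining change is on N7-C2, which rises to a double bond. At the saddle point these reacting atoms form a ring of four atoms.

What comes out? You get two molecules. One is `N[CH2:4][C:3](=O)C(=O)O`, where C3 is now a ketone carbon bonded to C4 and to the carboxylic acid carbon, and C4 bears the amino group. The other is `N=[C:2]=[NH:7]`, a carbodiimide in which C2 bears two double bonds to nitrogen and N7 bears one hydrogen.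

Measured from the minimum at the reactant end of the path, the two barriers share one level, B3LYP-D3(BJ)/def2-SVP in the gas phase, which also gave geometries and harmonic frequencies; in this class one molecule passes through the saddle point. To the electronic barrier is added the change in zero-point energy, the energy that a molecule's vibrations keep even at absolute zero. This step's barrier is 81.6 kcal/mol in electronic energy and 77.3 kcal/mol with zero-point energy: a correction of -4.3 kcal/mol. -3.2 kcal/mol is the median correction over 151 of the class's steps, and -4.2 kcal/mol to -2.4 kcal/mol holds four in five of them; the step told here lies under that range. For a further step of the class: its electronic barrier less 3.2 kcal/mol, margin 1.0 kcal/mol: enough in at least four of five counted steps. Here: 78.4 kcal/mol with the median correction, 77.3 kcal/mol by the calculation: 1.1 kcal/mol apart, outside the margin. On the same geometries the more reliable ωB97M-V/def2-TZVP gives this step an electronic barrier of 88.6 kcal/mol.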